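Start with what hangs on the reacting atoms in `C/[C:2](=C/N)[CH:9](O)[C-:4]=[NH2+:3]`. C9 is a saturated carbon that carries a hydroxyl group, one hydrogen and two carbon neighbours, C2 and C4. C2 is an alkene carbon bearing a methyl group, and the other end of its double bond carries an amino group. C4 is drawn with a negative formal charge and a double bond to N3, which is drawn with the positive charge and two hydrogens. In the product `C[C:2](=C/N)/[C:4]([NH2:3])=[CH:9]/O` the alkenyl carbon C2 has moved over by one position. C4-C2 forms and C2-C9 breaks. As drawn, C4-N3 drops to a single bond and C4-C9 rises to a double bond, so the hydroxyl group ends up on an alkene carbon and N3 becomes a plain amino group. At the saddle point C2, C9 and C4 make up a three-membered ring, with N3 standing outside it.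

The forecaster reasoned that C4 behaves as a carbene centre propped up by its nitrogen neighbour. It reasoned that this support should make C4 a reluctant taker of the migrating group, which should push the barrier up. The forecaster thought that the alkenyl nature of C2 and the hydroxyl group on C9 would pull the barrier back toward a middling value. It expected the saddle point to come before C2 had travelled much of its way, with the old bond clearly stretched and the new contact still long. The forecaster concluded that the breaking bond should be the further along of the two.

How long are the two bonds in the three-membered ring? In the optimised saddle point C4-C2 at the transition state, 1.66 Å, is shorter than C2-C9, 1.74 Å. For the new bond, the blind forecast of 2.03 Å for C4-C2 at the transition state is 0.37 Å longer than the calculated value. The forecast of 1.82 Å for C2-C9 is 0.08 Å longer than the calculated value and counts as a hit.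

How far has each bond come? A word on definitions: the bond orders are of Wiberg's kind, in the IAO basis and the charges are IAO charges, at B3LYP-D3(BJ)/def2-SVP. By that count C4-C2 stands at 62% of its change in bond order at the transition state, and C2-C9 stands at 39% of its change in bond order. On the question of which bond has gone further, the blind forecast that C2-C9 would be further along than C4-C2 at the transition state does not hold: at the transition state, C4-C2 is further along than C2-C9. As to where the saddle point lies between the two ends, the transition state is central.

Now the height of the climb. The convention for energies is this: barriers are counted from the minimum at the reactant end of the path; unless something else is named they are given in electronic energy, in the gas phase, at ωB97M-V/def2-TZVP//B3LYP-D3(BJ)/def2-SVP. The calculation finds a barrier of 24.6 kcal/mol in electronic energy above the minimum at the reactant end of the path at ωB97M-V/def2-TZVP//B3LYP-D3(BJ)/def2-SVP in the gas phase. Turning to the energy estimate, the blind forecast of 20.0 kcal/mol for the barrier in electronic energy above the minimum at the reactant end of the path at ωB97M-V/def2-TZVP//B3LYP-D3(BJ)/def2-SVP in the gas phase lies 4.6 kcal/mol under the calculated value. The step ends with a reaction energy of -31.3 kcal/mol in electronic energy between the minima at the two ends of the path at ωB97M-V/def2-TZVP//B3LYP-D3(BJ)/def2-SVP in the gas phase.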